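Bonds to make and break, by label, all stand in this drawing: `Clc1cccc([C@@:4]23[CH:6]=[CH:8][C@@H:2]([CH:11]=[CH:9]2)[CH2:7][CH2:3]3)c1>>Clc1cccc(-[c:4]2[cH:6][cH:8][cH:2][cH:11][cH:9]2)c1.[CH2:7]=[CH2:3]`. The step drawn here, read from left to right, is a retro-Diels-Alder loss of an alkene from a bicyclooctadiene to an arene. C4-C3 breaks and C2-C7 breaks. No atom pair that stands apart on the left is bonded on the right. What is new is bond multiplicity: C7-C3 rises to a double bond, and that carbon pair is the ethene `[CH2:7]=[CH2:3]`. The reactant `Clc1cccc([C@:4]23[CH:9]=[CH:11][C@H:2]([CH:8]=[CH:6]2)[CH2:7][CH2:3]3)c1` is a bicyclic frame with two bridgehead carbons, C4 and C2, joined by three two-carbon bridges: C6 and C8 in one, C11 and C9 in another, C7 and C3 in the third. C6 and C9 are the bridge carbons on C4; C8 and C11 are those on C2. C4 carries a chlorophenyl group, chlorine meta to the ring bond, and C2 carries one hydrogen. C3 and C7 are methylene carbons, C3 bonded to C4 and C7 bonded to C2. On the right, `Clc1cccc(-[c:4]2[cH:6][cH:8][cH:2][cH:11][cH:9]2)c1` is a chlorobiphenyl, in which C4, C6, C8, C2, C11 and C9 make up the ring without chlorine. C4-C6, C4-C9, C8-C2 and C2-C11, drawn single on the left, gain double-bond character. C6-C8 and C11-C9, the two drawn double bonds on the left, are arene ring bonds on the right. All energies are electronic energies in the gas phase; one set of geometries, optimised at B3LYP-D3(BJ)/def2-SVP, serves both levels; each reaction energy is taken between the separate, relaxed molecules of the two sides. The reaction energy of this step is -7.0 kcal/mol at B3LYP-D3(BJ)/def2-SVP, -13.0 kcal/mol at B3LYP-D3(BJ)/def2-TZVP: the reaction energy shifts by -6.0 kcal/mol. For this class (149 counted steps), shifts run from -6.6 kcal/mol to -5.8 kcal/mol in eight cases of ten, with a median of -6.1 kcal/mol; this step, one of those counted, lies inside that span. On a further step of the class, the estimate of the reaction energy at B3LYP-D3(BJ)/def2-TZVP is the value at B3LYP-D3(BJ)/def2-SVP less 6.1 kcal/mol, allowing 0.5 kcal/mol, as far as that span reaches from the median; what the margin covers is the shift's spread among the counted steps, not the error of either level. Applied to this step, the rule turns -7.0 kcal/mol into -13.1 kcal/mol (less 6.1 kcal/mol); the value computed at B3LYP-D3(BJ)/def2-TZVP is -13.0 kcal/mol, 0.1 kcal/mol away, inside the margin. With the geometries unchanged, a better level, ωB97M-V/def2-TZVP, gives this step a reaction energy of -1.7 kcal/mol.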